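Notes on this hydrogen move. Reading `CC(C)[C:8]#[N+:6][CH-:3]/[CH:1]=[C:4](/C)[CH3:9]>>CC(C)/[CH:8]=[N:6]/[CH:3]=[CH:1]\[C:4](C)=[CH2:9]` group by group: C8 carries an isopropyl group and sits in a triple bond to N6, N6 holds the formal plus charge, and C3 next to it holds the formal minus charge and one hydrogen. C3 is joined to C1, C1 is double-bonded to C4, and C4 carries two methyl groups. One of those methyl carbons is C9, and H9 is one of its hydrogens. On the other side of the arrow, C8 holds the former H9 and is double-bonded to N6, no atom has a formal charge, and C9 has become a methylene end on C4.

As drawn, from left to right, this step is a [1,6] shift of hydrogen from a methyl group, cis to the dipole on the far carbon of the vinyl group, to the nitrile carbon of a C-vinyl nitrile ylide, giving a 2-azatriene.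

Counting along the chain from C9 through C4, C1, C3 and N6 to C8 gives six heavy atoms, and H9 goes from one end of that chain to the other. H9-C8 forms and H9-C9 breaks. C9-C4 rises to a double bond, C4-C1 drops to a single bond, and C1-C3 rises to a double bond.

Open points for me: how high is the saddle point for this step? Which zero does that height start from? Does the height stay put when the level changes? How much energy lies between the two ends?

Convention for these notes: unless the sentence names something else, read every energy as electronic energy at ωB97M-V/def2-TZVP on geometries from B3LYP-D3(BJ)/def2-SVP in the gas phase and every barrier as measured from the reactant at its lowest located minimum.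

This step has a barrier that comes to 15.5 kcal/mol in electronic energy above the reactant at its lowest located minimum at ωB97M-V/def2-TZVP//B3LYP-D3(BJ)/def2-SVP in the gas phase.

The path has a minimum of its own at the reactant end, a separate place to start counting. From that point the calculation has a barrier that comes to 13.9 kcal/mol in electronic energy above the minimum at the reactant end of the path at ωB97M-V/def2-TZVP//B3LYP-D3(BJ)/def2-SVP in the gas phase.

Now the levels, side by side. One set of structures, the saddle point and the minima on both sides as optimised at B3LYP-D3(BJ)/def2-SVP, gives a barrier in electronic energy above the reactant at its lowest located minimum in the gas phase of 13.3 kcal/mol at B3LYP-D3(BJ)/def2-SVP, 13.3 kcal/mol at B3LYP-D3(BJ)/6-31G(d), 13.4 kcal/mol at ωB97X-D/def2-SVP and 15.5 kcal/mol at ωB97M-V/def2-TZVP.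

Two of those values get a direct comparison. In electronic energy in the gas phase, the change from B3LYP-D3(BJ)/def2-SVP to B3LYP-D3(BJ)/6-31G(d)//B3LYP-D3(BJ)/def2-SVP moves the barrier, counted from the reactant at its lowest located minimum, by 0.0 kcal/mol: the two values count as about the same.

Next comes the other pairing: in electronic energy in the gas phase, the change from B3LYP-D3(BJ)/def2-SVP to ωB97X-D/def2-SVP//B3LYP-D3(BJ)/def2-SVP moves the barrier, counted from the reactant at its lowest located minimum, by 0.1 kcal/mol: the two values count as about the same.

Last point: where the step leads, which is `C=C(C)/C=C\N=C\C(C)C`.

The step carries a -17.9 kcal/mol reaction energy in electronic energy between the minima at the two ends of the path at B3LYP-D3(BJ)/def2-SVP in the gas phase.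

It also carries a -24.0 kcal/mol reaction energy in electronic energy between the minima at the two ends of the path at ωB97M-V/def2-TZVP//B3LYP-D3(BJ)/def2-SVP in the gas phase.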